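What changes in this step, and what can I take from its barrier to a further step of the same class?

Start from the groups on the reacting atoms as drawn: `C[C:2](=O)[O:4]/[CH:7]=[N:3]/C1CCC1>>C[C:2](=O)[N:3](C1CCC1)[CH:7]=[O:4]`. As drawn, from left to right, this step is a Mumm rearrangement. In the reactant `C[C:2](=O)[O:4]/[CH:7]=[N:3]/C1CCC1`, C2 is the carbonyl carbon of an acetyl group: it carries a methyl group and a doubly bonded oxygen, and its remaining bond runs to O4. O4 links C2 to C7, a carbon that bears one hydrogen and a double bond to N3. N3 carries a cyclobutyl group. The labelled atoms therefore form an open chain, running from C2 through O4 and C7 to N3. Between the two ends of that chain, the new bond N3-C2 forms, and O4-C2 breaks: C2 passes from O4 to N3. In the middle of the chain, C7-O4 rises to a double bond and C7-N3 drops to a single bond. In the product `C[C:2](=O)[N:3]([CH:7]=[O:4])C1CCC1`, N3 is bonded to three carbons, and C7 with O4 and its hydrogen is a formyl group on that nitrogen, beside the acetyl group.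

The level is B3LYP-D3(BJ)/def2-SVP throughout, and the kind of energy is electronic; the geometries are those optimised in the gas phase, and a solvent model enters by single-point energies on them; each barrier stands above the reactant at its lowest located minimum. From a conductor-like polarizable continuum model of acetonitrile to the SMD (solvation model based on density) continuum model of acetonitrile this step's barrier goes from 22.4 kcal/mol to 22.0 kcal/mol; the shift with the change of model is -0.4 kcal/mol. Taking the 155 counted steps of the class together, eight of ten shifts lie from -0.8 kcal/mol to -0.3 kcal/mol, around a median of -0.5 kcal/mol; this step is one of the counted; it lies within that span. Where a further step of this class comes in, the estimate of the barrier in the SMD model of acetonitrile is the value in the conductor-like model of acetonitrile less 0.5 kcal/mol, plus or minus 0.3 kcal/mol, the span's greatest distance from the median; such a margin leaves each model's own error aside; at 0.3 kcal/mol the margin is over half of the median's 0.5 kcal/mol: the rule says which way the barrier shifts rather than how far. Taking this step as the case, 22.4 kcal/mol less 0.5 kcal/mol is 21.9 kcal/mol, and the calculation in the SMD model of acetonitrile has 22.0 kcal/mol, so that 0.1 kcal/mol lies between the two, inside the margin; had nothing been taken off, 0.4 kcal/mol would lie between the two.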